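On seeing `c1ccc([CH:3]=[N+:7]=[N-:9])cc1.FC(F)[C:8]#[CH:4]>>FC(F)[C:8]1=[CH:4][N:9]=[N:7][C@H:3]1c1ccccc1`, the forecaster reasoned that the diazo carbon C3 would be the nucleophilic end of the dipole. As drawn, from left to right, this step is a 1,3-dipolar cycloaddition of a diazo compound to an alkyne. Here partner A is `[N-:9]=[N+:7]=[CH:3]c1ccccc1`, which bears C3, N7 and N9, and partner B is `[CH:4]#[C:8]C(F)F`, which bears C4 and C8. In partner A, C3 carries the phenyl group and a hydrogen, N7 is the central nitrogen and N9 the terminal one. In partner B, C4 is the terminal alkyne carbon and C8 bears the difluoromethyl group. Two bonds form, C3-C8 and N9-C4, and a five-membered ring closes. The drawn product has a double bond between C8 and C4 and another between N7 and N9, and C3 is now a stereocentre joined to N7 by a single bond.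

The forecaster reasoned that the phenyl group on C3 would make the dipole less reactive and push the barrier up. The difluoromethyl group should help the reaction in general, and it should also polarize the triple bond so that the terminal carbon C4 would be the more electrophilic site. The forecaster concluded that joining C3 to C8 and N9 to C4 would be the orbitally less favoured pairing. It expected this pairing to place the phenyl and difluoromethyl groups next to each other. Both effects and the entropic cost of bringing two molecules together should raise the barrier further. For the geometry, the bond from the nucleophilic C3 to the activated alkyne should be the shorter of the two new bonds. The forecaster reasoned that the mismatch at C8 would keep the two lengths close, with C3-C8 somewhat shorter than N9-C4. The forecaster pictured both bonds as still long at the transition state, and it concluded that this transition state would be central.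

In the calculation, the path runs in one stage, and the saddle point has a single imaginary frequency of 426i cm-1. At that saddle point the reacting atoms form a ring of five atoms. The optimised structure has a C3-C8 distance of 2.25 Å at the transition state; the forecast of 2.30 Å for C3-C8 came out 0.05 Å too long, which counts as a hit. The other new bond shows an N9-C4 distance of 2.27 Å; the forecast of 2.45 Å for N9-C4 came out 0.18 Å too long. The product end of the path has a C3-C8 distance of 1.50 Å at the product end of the path and an N9-C4 distance of 1.43 Å.

The next question is how far the bonds have come. Charges are IAO charges and bond orders are Wiberg bond orders in the IAO basis, at B3LYP-D3(BJ)/def2-SVP. The forming bonds show a bond order of 0.28 for C3-C8 at the transition state and a bond order of 0.28 for N9-C4. Within the partners, the remaining bonds carry a bond order of 1.28 for C3-N7, a bond order of 2.55 for C8-C4 and a bond order of 2.29 for N9-N7. C3-C8 has made 28% of its change in bond order, and N9-C4 has made 25% of its change in bond order. The structure has a synchronicity of 0.94 at the transition state, and at the transition state, C3-C8 and N9-C4 are about equally far along. The blind forecast that the transition state would be central does not hold: this is an early transition state. Between the partners, partner A has given up 0.13 e of charge at the transition state, and partner B has taken up 0.13 e of charge at the transition state.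

Energy comes next, and what follows is free energy (low modes after Grimme, 1 M) at M06-2X/def2-TZVP on geometries from B3LYP-D3(BJ)/def2-SVP in the gas phase wherever nothing else is named, with each barrier counted from the separated molecules. Reaching the saddle point deforms both partners. The electronic distortion energy of partner A at B3LYP-D3(BJ)/def2-SVP in the gas phase, 16.5 kcal/mol, is larger than that of partner B, 9.5 kcal/mol. The 16.5 kcal/mol of electronic energy to distort partner A, the 9.5 kcal/mol of electronic energy to distort partner B and the electronic interaction energy of -18.9 kcal/mol between them add up to the barrier of 7.1 kcal/mol in electronic energy above the separated molecules at B3LYP-D3(BJ)/def2-SVP in the gas phase. The whole step has a reaction energy in free energy (low modes after Grimme, 1 M) between the separate, relaxed molecules of the two sides at M06-2X/def2-TZVP//B3LYP-D3(BJ)/def2-SVP in the gas phase that comes to -34.7 kcal/mol. To get there, the two molecules face a 25.3 kcal/mol barrier in free energy (low modes after Grimme, 1 M) above the separated molecules at M06-2X/def2-TZVP//B3LYP-D3(BJ)/def2-SVP in the gas phase. The blind forecast of 27.0 kcal/mol for the barrier in free energy (low modes after Grimme, 1 M) above the separated molecules at M06-2X/def2-TZVP//B3LYP-D3(BJ)/def2-SVP in the gas phase came out 1.7 kcal/mol too high, which counts as a hit.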